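Bonds to make and break in `O=C(O)CC[C:5](N1Cc2ccccc2C1=O)C.COC(=O)[CH:3]=[CH2:8]>>C(OC)(=O)[CH:3][CH2:8][C@:5](CCC(O)=O)(C)N1C(=O)c2ccccc2C1`: C5-C8 forms, no bond breaks, and C8-C3 drops to a single bond. What happens here is an addition of a carbon radical to an alkene that carries an acceptor group.

What sits on the reacting atoms? C5 is the radical carbon of the substrate, and it carries a methyl group, the ring nitrogen and a two-carbon chain capped by a carboxylic acid group. That nitrogen has a carbonyl group next to it in the ring, and the ring is fused to a benzene ring. C8 is the methylene end of the alkene, with two hydrogens. C3 carries one hydrogen and the ester group. In the product C5 has four different groups, and the unpaired electron stands on C3, beside the ester group.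

Open questions: how long is the alkene bond before anything happens? How close are C5 and C8 in the transition state, and what does C8-C3 measure there? How high is the barrier, and where does the step finish in energy?

The alkene of the methyl acrylate has a C8-C3 length of 1.32 Å at the start of the path. Between the partners the computation returns C5-C8 measuring 2.25 Å at the saddle, alongside C8-C3 measuring 1.36 Å at the saddle. Next to these stand C5-C8 measuring 1.57 Å at the product end of the path and C8-C3 measuring 1.48 Å at the end of the path.

Now the energies: the scale is gas-phase electronic energy, from the partners' complex. The neural network potential OrbMol v2 supplied both geometries and energies. The computation finds a barrier of 6.9 kcal/mol. For the step as a whole there is a reaction energy of -13.7 kcal/mol between the minima at either end. The barrier starts from one arrangement and conformer of the partners, and a lower one may exist. The potential imitates ωB97M-V with def2-TZVPD.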